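`N#CC[N:9]=[N+:3]=[N-:7].CC(=O)N[CH:5]=[CH2:4]`

Two bonds have to be made in this step, N9-C5 and N7-C4, and none of the drawn bonds has to be broken outright. The azide `N#CC[N:9]=[N+:3]=[N-:7]` carries a cyanomethyl group on N9, with N3 in the middle of the chain of three nitrogen atoms and N7 as its free end. The alkene `CC(=O)N[CH:5]=[CH2:4]` bears the acetamido nitrogen on C5, while C4 is an unsubstituted methylene end. In the product `CC(=O)N[C@H:5]1[N:9](CC#N)[N:3]=[N:7][CH2:4]1` the substituted nitrogen N9 is joined to the substituted carbon C5, and N7 is joined to C4, so a ring of three nitrogen and two carbon atoms is closed. Within that ring C5-C4 drops to a single bond, and the same is drawn for N9-N3. At the saddle point the reacting atoms N9, N3, N7, C4 and C5 form a ring of five atoms.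

The saddle point and the minima on both sides of it were optimised at B3LYP-D3(BJ)/def2-SVP in the gas phase, and every other level treated below is a single point on those structures. What does a change of level do to the barrier of this one step, in which direction and by how much? And how does the reaction energy come out at each level?

As to convention, what follows is electronic energy at B3LYP-D3(BJ)/def2-SVP in the gas phase wherever nothing else is named, with each barrier counted from the separated molecules. The shifts are taken with the geometry's own functional at the start. Set against B3LYP-D3(BJ)/def2-SVP, B3LYP-D3(BJ)/6-31G(d)//B3LYP-D3(BJ)/def2-SVP lowers the barrier, counted from the separated molecules, by 1.9 kcal/mol, both in electronic energy in the gas phase. Set against B3LYP-D3(BJ)/def2-SVP, PBE0-D3(BJ)/def2-TZVP//B3LYP-D3(BJ)/def2-SVP raises the barrier, counted from the separated molecules, by 4.0 kcal/mol, both in electronic energy in the gas phase. Set against B3LYP-D3(BJ)/def2-SVP, ωB97X-D/def2-SVP//B3LYP-D3(BJ)/def2-SVP raises the barrier, counted from the separated molecules, by 4.6 kcal/mol, both in electronic energy in the gas phase. Set against B3LYP-D3(BJ)/def2-SVP, ωB97X-D/6-311+G(d,p)//B3LYP-D3(BJ)/def2-SVP raises the barrier, counted from the separated molecules, by 5.9 kcal/mol, both in electronic energy in the gas phase.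

The barriers themselves can then be set side by side: keeping the structures of the saddle point and of the minima on both sides as B3LYP-D3(BJ)/def2-SVP gave them, the barrier in electronic energy above the separated molecules in the gas phase is 6.0 kcal/mol at B3LYP-D3(BJ)/def2-SVP, 4.1 kcal/mol at B3LYP-D3(BJ)/6-31G(d), 10.0 kcal/mol at PBE0-D3(BJ)/def2-TZVP, 11.9 kcal/mol at ωB97X-D/6-311+G(d,p) and 10.6 kcal/mol at ωB97X-D/def2-SVP.

There remains the energy of the ring closure as a whole. The optimisation level yields a reaction energy in electronic energy between the separate, relaxed molecules of the two sides at B3LYP-D3(BJ)/def2-SVP in the gas phase that comes to -32.9 kcal/mol. With the other basis set for the same functional the calculation finds a reaction energy in electronic energy between the separate, relaxed molecules of the two sides at B3LYP-D3(BJ)/6-31G(d)//B3LYP-D3(BJ)/def2-SVP in the gas phase that comes to -35.3 kcal/mol. Next comes a reaction energy in electronic energy between the separate, relaxed molecules of the two sides at PBE0-D3(BJ)/def2-TZVP//B3LYP-D3(BJ)/def2-SVP in the gas phase that comes to -34.8 kcal/mol. The two remaining single points give a reaction energy in electronic energy between the separate, relaxed molecules of the two sides at ωB97X-D/def2-SVP//B3LYP-D3(BJ)/def2-SVP in the gas phase that comes to -39.9 kcal/mol and a reaction energy in electronic energy between the separate, relaxed molecules of the two sides at ωB97X-D/6-311+G(d,p)//B3LYP-D3(BJ)/def2-SVP in the gas phase that comes to -36.7 kcal/mol.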